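Through this step the cyclohexyl triazole, its ether link to the bicyclic acetal frame and the pincer around manganese all stay in place. `c1c(CO[C@H]2C[C:8](=[O:1])[C@@H]3OC[C@H]2O3)nnn1C1CCCCC1.[MnH:3]<-1<-2(<-[NH:7](CC[P:5]2(C)C)CC[P:4]1(C)C)(<-[C-]#[O+])<-[C-]#[O+]>>[Mn+:3]<-1<-2(<-[C-]#[O+])(<-[NH:7](CC[P:5]1(C)C)CC[P:4]2(C)C)<-[C-]#[O+].c1c(CO[C@H]2C[C@@H:8]([O-:1])[C@@H]3OC[C@H]2O3)nnn1C1CCCCC1`

The step is a hydride transfer from manganese to a carbonyl carbon, which gives an ion pair. In the drawing C8-H3 forms, and Mn3-H3 breaks. Energies and structures rest on OrbMol v2 (a neural network potential). Arrows in the drawing mark ligands that give both electrons of the bond. In the starting complex Mn3 carries two carbon monoxide ligands and an amine pincer with two dimethylphosphino arms, and H3 completes the set on that metal. H7 sits on N7 of the pincer. C8 is the carbonyl carbon of a six-membered ring in the frame, bonded to O1 and to the acetal carbon. The two drawn molecules lie together as a single complex at the start. The complex was taken as a singlet at all three points.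

The forecaster was given the structures, the type of step, the method and a remark on the start, and no number. The forecaster judged the hydride on Mn3 unusually rich, with the two dimethylphosphino arms and the amine donating strongly, and it reasoned that the methyl groups left ample room around the metal. It regarded the carbonyl at C8 as a good acceptor, the neighbouring acetal carbon pulling electron density away through its oxygens, and it expected ring strain in the frame to ease the change toward a tetrahedral centre. It reasoned that H7 would bond to O1 as charge built there, steering the approach and stabilising the developing alkoxide while staying on N7. It therefore expected a modest barrier, with the ketone probably held near the hydride from the start. It judged the step mildly uphill, as separating charge in the gas phase was costly and the cation was an electron-poor centre with a vacant site, although strong attraction between O1 and H7 kept the ions tightly paired. It placed the saddle point somewhat late for an uphill step, with Mn3-H3 stretched and C8-H3 still well longer than a finished bond.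

No bond lengths are given for the start and the end, as too few were checked. The calculation places H3 between Mn3 and C8. Mn3-H3 is 1.72 Å at the top of the barrier, and at the top of the barrier C8-H3 stands at 1.70 Å. Set against the forecast, the two distances read as follows: for Mn3-H3 at the saddle point the guess came to 1.80 Å, 0.08 Å too long, and the guess for C8-H3 in the transition structure, 1.50 Å, lay 0.20 Å too short. Around the carbonyl and the amine the picture is this: O1···H7 is 1.83 Å at the top of the barrier, and at the top of the barrier N7-H7 measures 1.03 Å. O1-C8 is 1.24 Å at the top of the barrier. The pincer holds its place on the metal: Mn3-N7 is 2.14 Å at the top of the barrier, and Mn3-P4 is 2.25 Å at the top of the barrier. At the top of the barrier Mn3-P5 stands at 2.28 Å.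

OrbMol v2 aims to copy ωB97M-V/def2-TZVPD, and a small network taught at that level on similar steps corrected its electronic energies. Electronic energies hold no zero-point energy, and a hydrogen moves in this step. The measure is gas-phase electronic energy, from the first minimum. The step has to cross a barrier of 10.6 kcal/mol. The barrier starts from a single conformer and arrangement of the partners, and a lower one may exist. The guess for the barrier, 13.0 kcal/mol, was 2.4 kcal/mol too high. The step ends 3.0 kcal/mol above its start, and the step ends at an ion pair, in which O1 is held by H7 on N7. At the end H3 still bridges to Mn3, a contact that is not drawn. The guess for end minus start, 6.0 kcal/mol, proved 3.0 kcal/mol too high.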